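The bonds first, on this drawing: `[CuH:3]<-1<-2(<-[CH2:4]=[CH:2]1C[C@H]1OC(=O)[C@@H](Sc3ccccc3)[C@@H]1CC=C)<-[P](C)(C)CC[P]2(C)C>>[Cu:3]<-1([CH2:4][CH2:2]C[C@@H]2[C@@H](CC=C)[C@@H](C(=O)O2)Sc2ccccc2)<-[P](C)(CC[P]1(C)C)C`. In the drawing C2-H3 forms, and Cu3-H3 and Cu3-C2 break. Arrows mark ligand atoms that lend electrons to the metal, and neighbouring carbons with arrows are held side-on as one unit. Read the start as a copper hydride with an alkene attached. Cu3 holds H3 and the terminal alkene of the substrate, where C4 is the end methylene and C2 is the inner carbon. In the starting complex Cu3 carries bis(dimethylphosphino)ethane, and both phosphorus atoms of that chelate are still on the metal in the end drawing. What happens here is the shift of a hydride from copper to the inner carbon of a bound alkene. The rest of the substrate hangs from C2 through a methylene linker and ends in a five-membered cyclic ester, and that ring bears a phenylthio group and an allyl group. Neither the sulfur, the ester oxygens nor the allyl alkene has any bond to copper in either drawing. In the end drawing, Cu3 sits on C4 as a copper alkyl. C2 is now a methylene in the chain, carrying the former H3 and the hydrogen it had at the start. For our purposes, this is the step that turns a copper hydride into a copper alkyl. The origin of the structures and energies is OrbMol v2 (a neural network potential); the potential was trained to reproduce ωB97M-V/def2-TZVPD, and a small network, taught at that level on copper hydride insertions that leave copper on the inner carbon and on like steps at other metals, but on none that leave copper on the end carbon, corrected both geometries and energies. The drawing leaves some questions open. Which carbon of the alkene takes the hydride, and what settled that? The direction of addition was set by the drawing and not chosen by the calculation, and the direction that puts Cu3 on C2 is not covered here. Does the hydride go for the ester carbonyl or the allyl alkene instead? Whether the hydride would take another group of the molecule first was not examined. Which spin state applies to this copper? The complex was computed as a singlet throughout. Now take the shape point by point, starting at the metal. Before the step Cu3-H3 is 1.59 Å, at the transition state 1.61 Å. Cu3-C2 is 2.15 Å before the step and 2.10 Å in the transition state. The alkene carbons come next. C2-C4 goes from 1.36 Å before the step to 1.42 Å in the transition state. Then comes the bond being made. C2-H3 is 1.65 Å at the saddle point. No bond lengths are given for the end, as too few were checked. Gas-phase electronic energy is meant, measured from the first minimum. The path passes through a saddle point 12.2 kcal/mol above the start. The path was followed from a single initial conformer. The step ends 14.0 kcal/mol below its start, and the same profile holds a barrier that comes to 26.2 kcal/mol for the way back. Electronic energies include no zero-point energy, and a hydrogen moves in this step. Only this step of the cycle was calculated.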